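The groups on the reacting atoms can be read from the drawing: `C[CH:4]=O.C[C:3](O)=[C:8](C)C>>C[C:4](=O)[C:8](C)(C)[C@H:3](C)O`. This step is classed by the bonds that change in it: a carbon-carbon bond forms, a carbon-hydrogen bond forms, a carbon-hydrogen bond breaks and a carbon-carbon double bond becomes a single bond; the other members are steps that start from two molecules, taken from a public data set and computed anew, that share this pattern. In the steps of one class the same bonds change and the same ones share an atom; the members have at most 10 non-hydrogen atoms. In acetaldehyde, the carbonyl carbon C4 bears a methyl group, the oxygen and the aldehyde hydrogen H4. The second molecule is an enol: C3 bears a methyl group and the hydroxyl group, and C8, at the other end of the carbon-carbon double bond, bears two methyl groups. The C4-H4 bond breaks, and both of its atoms pass to the enol, each to a different end of the double bond. The C8-C4 bond forms at the carbon with two methyl groups, the C3-H4 bond forms at the carbon with the hydroxyl group, and C3-C8 drops to a single bond. At the saddle point, C3, C8, C4 and H4 form a ring of four atoms. In the product, C4 is a ketone carbon, C8 is a quaternary carbon bonded to both C3 and C4, and C3 is a stereocentre that now bears the former H4. Barriers from the separated molecules, in electronic energy, in the gas phase, on geometries optimised at B3LYP-D3(BJ)/def2-SVP. This step's barrier is 45.6 kcal/mol at B3LYP/def2-SVP and 37.9 kcal/mol at B3LYP-D3(BJ)/def2-SVP: it moves by -7.7 kcal/mol. The class's own record, 86 steps computed alike: a median move of -5.7 kcal/mol, eight of ten from -7.4 kcal/mol to -4.2 kcal/mol: this step lies under the lower end of that span. For a next step computed alike expect the barrier at B3LYP-D3(BJ)/def2-SVP within 1.7 kcal/mol of its barrier at B3LYP/def2-SVP plus the class's median: eight of ten or more of the counted steps lay inside. Taken as it is, this step's barrier at B3LYP/def2-SVP misses the one at B3LYP-D3(BJ)/def2-SVP by 7.7 kcal/mol; the sum with the median, 39.9 kcal/mol, is 2.0 kcal/mol off, outside the allowance. The 86 steps counted include this step.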